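Question: in `C=[C:2]=[C:9](C)[CH:6](N)[O:3]C>>C=[C:2]([O:3]C)/[C:9](C)=[CH:6]\N`, on the way to the transition state, is it the methyl-bearing carbon of the allene whose charge changes most toward the negative side?

Answer. The reactant `C=[C:2]=[C:9](C)[CH:6](N)[O:3]C` is an allene whose methyl-bearing end carries a carbon holding an amino group and a methoxy group. The product `C=[C:2]([O:3]C)/[C:9](C)=[CH:6]\N` is a diene with the methoxy group on an inner carbon and the amino group at the chain end. C2-O3 forms and C6-O3 breaks, and the reacting atoms make a ring of four atoms at the transition state.

Reactant end of the path, transition state, product end: in that order, the labelled atoms' IAO charges, at B3LYP-D3(BJ)/def2-SVP, in e: C2 0.02, 0.18, 0.20; C9 -0.05, -0.20, -0.10; C6 0.19, 0.18, -0.01; O3 -0.41, -0.36, -0.34.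

C9 is the allene carbon with the methyl group, placed between the central allene carbon and the carbon that holds the amino group, and on the way to the transition state C9 has become more negative by 0.15 e: the largest such shift among the labelled atoms. C2 is the central carbon of the allene, bonded to the terminal methylene group, and the largest shift toward positive charge among the labelled atoms on the way to the transition state is C2's: 0.16 e.

Bond by bond, the Wiberg order (IAO basis, at B3LYP-D3(BJ)/def2-SVP) at the reactant end of the path, the transition state, the product end: C2-O3 0.00, 0.56, 1.03; C6-O3 0.93, 0.47, 0.01; C2-C9 1.87, 1.53, 1.09; C9-C6 0.95, 1.04, 1.64.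

Over the bonds that form or break (C2-O3 and C6-O3), and not over those that only change their order, the synchronicity at the transition state comes to 0.96; at 1 all of them would have gone through the same share of their change in bond order. C2-O3 makes up 65% of the stretching of the two forming and breaking bonds in the transition state's imaginary mode (537i cm-1): the largest share. Added up over the changing bonds that end at one atom, the Wiberg orders at the reactant end of the path, at the transition state and at the product end come to: C9 (C2-C9 and C9-C6): 2.82, 2.57, 2.73, lowest at the transition state; C2 (C2-O3 and C2-C9): 1.87, 2.09, 2.12, at the transition state neither lowest nor highest by as much as 0.10.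

For the passage of the methoxy oxygen O3 from the amino-bearing carbon to the central allene carbon, the calculation gives a barrier of 50.9 kcal/mol in electronic energy above the minimum at the reactant end of the path at ωB97M-V/def2-TZVP//B3LYP-D3(BJ)/def2-SVP in the gas phase.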